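The bonds that have to be made and broken are named by the labels in `C1C[N+:3]([O-:4])=[CH:8]C1.CN(C)[C:9]#[N:1]>>CN(C)[C:9]1=[N:1][C@@H:8]2CCC[N:3]2[O:4]1`. As drawn, from left to right, this step is a 1,3-dipolar cycloaddition of a nitrone to a nitrile. Two bonds have to form, C8-N1 and O4-C9. No bond breaks outright as drawn; the change on the other side of the ledger is one of bond order. C8-N3, the double bond of the nitrone, drops to a single bond, and N1-C9, the triple bond of the nitrile, drops to a double bond.

The left-hand molecule is a cyclic nitrone, a five-membered ring of N3, C8 and three methylene carbons. N3 carries the formal positive charge and bears O4, which carries the formal negative charge. C8 bears one hydrogen and a ring methylene group, and the ring holds no substituent beyond O4. The right-hand molecule is dimethylcyanamide. C9 is triply bonded to N1 and bears a dimethylamino group on its other side, while N1 is terminal and bears nothing but C9.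

Each partner brings two reacting atoms: O4 and C8 stand at the ends of the three-atom unit through N3, and C9 and N1 stand at the ends of the triple bond. C8 pairs with N1, and O4 pairs with C9. At the saddle point the reacting atoms form a ring of five atoms. The product carries no formal charges and has a new five-membered ring of O4, N3, C8, N1 and C9, fused to the original ring along C8-N3. C8 is now a stereocentre, and C9 bears O4 and the dimethylamino group.

Gas phase, electronic energies, barriers from the separated molecules; the geometries come from B3LYP-D3(BJ)/def2-SVP. 4.0 kcal/mol at B3LYP-D3(BJ)/def2-SVP, 7.4 kcal/mol at ωB97M-V/def2-TZVP: this step's barrier moves by +3.4 kcal/mol between the two. That move has a median of +3.2 kcal/mol in its class (49 steps computed alike) and runs from +1.3 kcal/mol to +4.0 kcal/mol in eight of ten: this step lies inside that span. The barrier at B3LYP-D3(BJ)/def2-SVP with the class's median added came within 1.9 kcal/mol of the barrier at ωB97M-V/def2-TZVP in eight of ten or more of these steps: allow for as much on a next step of the class. On this step itself 4.0 kcal/mol with the median added gives 7.2 kcal/mol, 0.2 kcal/mol from the 7.4 kcal/mol at ωB97M-V/def2-TZVP: within that allowance; with nothing added the two barriers lie 3.4 kcal/mol apart; this step is itself among the 49 steps counted.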